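I start with the drawing: `C[c:11]1[n:2][n:3][cH:4][n:8][n:5]1.C/[CH:7]=[CH:6]/C>>C[C@@:11]12[N:2]=[N:3][C@@H:4]([N:8]=[N:5]1)[C@@H:6](C)[C@@H:7]2C`. C11 carries a methyl group. C4 carries a hydrogen. Each of the alkene carbons C6 and C7 carries one methyl group and one hydrogen. The ring of `C[c:11]1[n:2][n:3][cH:4][n:8][n:5]1` has six atoms, two carbons and four nitrogens. N2 and N5 sit on C11, and N3 and N8 sit on C4. I pair the atoms by the labels: C11 goes to C7, and C4 goes to C6.

As drawn, from left to right, this step is a Diels-Alder reaction of an azine with an alkene.

I commit to the bond list now. Two bonds form, C11-C7 and C4-C6. C7-C6 drops to a single bond. C11-N2, C11-N5, N3-C4 and N8-C4 each drop to a single bond. N2-N3 rises to a double bond, and N5-N8 rises to a double bond. The product has C11 and C4 as bridgeheads, linked by three bridges of two atoms each: N2-N3, N5-N8 and C7-C6.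

Now the frame for the energies. The saddle point and the minima on both sides were optimised at B3LYP-D3(BJ)/def2-SVP. Every other level here is a single point on those geometries. I ask three things of each level. How high is the barrier? What is the reaction energy? How far does the barrier stand from the value at the geometry's own level?

Barriers are counted from the separated molecules; unless something else is named they are given in electronic energy, in the gas phase, at B3LYP-D3(BJ)/def2-SVP. For this step the calculation finds a barrier in electronic energy above the separated molecules at B3LYP-D3(BJ)/def2-SVP in the gas phase that comes to 10.4 kcal/mol. The step as a whole has a reaction energy in electronic energy between the separate, relaxed molecules of the two sides at B3LYP-D3(BJ)/def2-SVP in the gas phase that comes to -21.5 kcal/mol.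

I take the two levels with the same basis set next. What does B3LYP/def2-SVP give on these geometries? Its single point carries a barrier in electronic energy above the separated molecules at B3LYP/def2-SVP//B3LYP-D3(BJ)/def2-SVP in the gas phase that comes to 21.5 kcal/mol. The two sides of the step come out with a reaction energy in electronic energy between the separate, relaxed molecules of the two sides at B3LYP/def2-SVP//B3LYP-D3(BJ)/def2-SVP in the gas phase that comes to -11.2 kcal/mol. In electronic energy in the gas phase, the change from B3LYP-D3(BJ)/def2-SVP to B3LYP/def2-SVP//B3LYP-D3(BJ)/def2-SVP raises the barrier, counted from the separated molecules, by 11.1 kcal/mol.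

On to ωB97X-D/def2-SVP. The saddle point here has a barrier in electronic energy above the separated molecules at ωB97X-D/def2-SVP//B3LYP-D3(BJ)/def2-SVP in the gas phase that comes to 13.3 kcal/mol. For the whole step I get a reaction energy in electronic energy between the separate, relaxed molecules of the two sides at ωB97X-D/def2-SVP//B3LYP-D3(BJ)/def2-SVP in the gas phase that comes to -26.9 kcal/mol. In electronic energy in the gas phase, the change from B3LYP-D3(BJ)/def2-SVP to ωB97X-D/def2-SVP//B3LYP-D3(BJ)/def2-SVP raises the barrier, counted from the separated molecules, by 2.9 kcal/mol.

I keep that name and change the basis set. This single point carries a barrier in electronic energy above the separated molecules at ωB97X-D/def2-TZVP//B3LYP-D3(BJ)/def2-SVP in the gas phase that comes to 16.8 kcal/mol. The step as a whole has a reaction energy in electronic energy between the separate, relaxed molecules of the two sides at ωB97X-D/def2-TZVP//B3LYP-D3(BJ)/def2-SVP in the gas phase that comes to -22.4 kcal/mol. In electronic energy in the gas phase, the change from B3LYP-D3(BJ)/def2-SVP to ωB97X-D/def2-TZVP//B3LYP-D3(BJ)/def2-SVP raises the barrier, counted from the separated molecules, by 6.4 kcal/mol.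

Two levels remain, both with that basis set. What about M06-2X/def2-TZVP? The calculation arrives at a barrier in electronic energy above the separated molecules at M06-2X/def2-TZVP//B3LYP-D3(BJ)/def2-SVP in the gas phase that comes to 13.9 kcal/mol. The two sides stand at a reaction energy in electronic energy between the separate, relaxed molecules of the two sides at M06-2X/def2-TZVP//B3LYP-D3(BJ)/def2-SVP in the gas phase that comes to -22.7 kcal/mol. In electronic energy in the gas phase, the change from B3LYP-D3(BJ)/def2-SVP to M06-2X/def2-TZVP//B3LYP-D3(BJ)/def2-SVP raises the barrier, counted from the separated molecules, by 3.5 kcal/mol.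

One level is left. The saddle point now has a barrier in electronic energy above the separated molecules at PBE0-D3(BJ)/def2-TZVP//B3LYP-D3(BJ)/def2-SVP in the gas phase that comes to 10.1 kcal/mol. For the whole step I get a reaction energy in electronic energy between the separate, relaxed molecules of the two sides at PBE0-D3(BJ)/def2-TZVP//B3LYP-D3(BJ)/def2-SVP in the gas phase that comes to -26.7 kcal/mol. In electronic energy in the gas phase, the change from B3LYP-D3(BJ)/def2-SVP to PBE0-D3(BJ)/def2-TZVP//B3LYP-D3(BJ)/def2-SVP moves the barrier, counted from the separated molecules, by 0.3 kcal/mol, which counts as about the same.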